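Let us begin with what the two paths have in common. We have the same two molecules on the board for both: the azide `C=C[N:4]=[N+:6]=[N-:8]` and the alkene `[CH2:5]=[C:1](C)C(C)C`. Let us walk along the azide. A vinyl group hangs on N4, N6 stands in the middle of the chain, and N8 is the terminal nitrogen. Now the alkene. C5 is its methylene end, and C1 is the substituted carbon, carrying a methyl group and an isopropyl group. Whichever way these two meet, two new bonds form, each joining a nitrogen of the chain to a carbon of the alkene. C1-C5 drops to a single bond, N4-N6 drops to a single bond, and a ring of five atoms closes, holding N4, N6, N8, C1 and C5. The vinyl group stays on N4 in both products.

Where, then, is the fork? It lies in the pairing of the ends. Look at C1: it can go to the terminal nitrogen or to the substituted nitrogen, and C5 takes the nitrogen that is left. Let us write one pairing out: `C=C[N:4]=[N+:6]=[N-:8].CC(C)[C:1](C)=[CH2:5]>>C=C[N:4]1[N:6]=[N:8][C@@:1](C)(C(C)C)[CH2:5]1`. Here N8-C1 forms and N4-C5 forms, and the product is `C=CN1C[C@](C)(C(C)C)N=N1`. We call this the substituted carbon at terminal nitrogen path. Now the other pairing: `C=C[N:4]=[N+:6]=[N-:8].CC(C)[C:1](C)=[CH2:5]>>C=C[N:4]1[N:6]=[N:8][CH2:5][C@@:1]1(C)C(C)C`. Here N4-C1 forms and N8-C5 forms, and the product is `C=CN1N=NC[C@@]1(C)C(C)C`. We call this the substituted carbon at substituted nitrogen path.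

Three things are open on the board. How long are the forming bonds at each saddle point? How far have they come there? And how high is each barrier?

We fix our terms at the outset: by bond order is meant the Wiberg bond order in the IAO basis, at B3LYP-D3(BJ)/def2-SVP. At both saddle points the reacting atoms form a ring of five atoms. We take the pairing of C1 with N8 now. In the optimised structure, N4-C5 at the transition state of the substituted carbon at terminal nitrogen path, 2.17 Å, and N8-C1, 2.15 Å, are about the same. As for progress, on average the two forming bonds stand at 34% of their change in bond order at the transition state of the substituted carbon at terminal nitrogen path.

Now we turn to the pairing of C1 with N4. Here N4-C1 at the transition state of the substituted carbon at substituted nitrogen path, 2.23 Å, is longer than N8-C5, 2.10 Å. We ask the same question of progress on this path: on average the two forming bonds stand at 33% of their change in bond order at the transition state of the substituted carbon at substituted nitrogen path.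

That brings us to the third question, the height of each barrier. We settle our footing for energies: the level is ωB97M-V/def2-TZVP//B3LYP-D3(BJ)/def2-SVP in the gas phase, the energies are given in electronic energy and a barrier is counted from the separated molecules, unless something else is named. The calculation finds that from the substituted carbon at substituted nitrogen path to the substituted carbon at terminal nitrogen path the barrier in electronic energy above the separated molecules at ωB97M-V/def2-TZVP//B3LYP-D3(BJ)/def2-SVP in the gas phase goes up by 1.8 kcal/mol, from 19.3 kcal/mol to 21.1 kcal/mol. On the barriers, then, the substituted carbon at substituted nitrogen path is favoured over the substituted carbon at terminal nitrogen path, of the paths computed.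

What sets the two saddle points apart? Let us put them side by side, one question at a time. How much progress do the forming bonds show, path against path? The mean share of their change in bond order that the two forming bonds have made at the transition state of the substituted carbon at substituted nitrogen path, 33%, and that at the transition state of the substituted carbon at terminal nitrogen path, 34%, are about the same. How evenly is the bond making shared out between the two forming bonds? In the calculation, the synchronicity at the transition state of the substituted carbon at substituted nitrogen path, 0.85, is smaller than that at the transition state of the substituted carbon at terminal nitrogen path, 0.96. And where do the saddle points stand along their paths? The transition state is early in both paths.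

Then the products. How do the two reaction energies compare? The reaction energy in electronic energy between the separate, relaxed molecules of the two sides at ωB97M-V/def2-TZVP//B3LYP-D3(BJ)/def2-SVP in the gas phase on the substituted carbon at terminal nitrogen path, -35.3 kcal/mol, is lower than that on the substituted carbon at substituted nitrogen path, -32.4 kcal/mol. One last comparison stays on the board: the barrier in electronic energy above the separated molecules at B3LYP-D3(BJ)/def2-SVP in the gas phase on the substituted carbon at terminal nitrogen path, 14.2 kcal/mol, is higher than that on the substituted carbon at substituted nitrogen path, 12.4 kcal/mol.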